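`C[N+:7](C)([C@@H:5](c1ccncc1)[CH:9]=[CH2:8])[O-:2]>>C[N:7](C)[O:2][CH2:8]/[CH:9]=[CH:5]\c1ccncc1`

`CC(C)[C@@H:5]([CH:9]=[CH2:8])[N+:7](C)(C)[O-:2]>>CC(C)/[CH:5]=[CH:9]\[CH2:8][O:2][N:7](C)C`

The two reactions drawn here belong to one class: read from left to right, each is a [2,3]-Meisenheimer rearrangement of an allylic amine oxide.

One change separates the two drawings: the group on C5 is a 4-pyridyl ring in the 4-pyridyl member and an isopropyl group in the isopropyl member. The 4-pyridyl ring joins C5 through the ring carbon opposite its ring nitrogen. The isopropyl group joins C5 through its central carbon, which carries two methyl groups. C5 is itself a reacting atom, one end of the bond that breaks, and the varied group sits directly on it.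

Each reactant is an amine oxide. N7 has a formal positive charge and carries two methyl groups, C5 and O2, and O2 has a formal negative charge. C5 also holds one hydrogen and a vinyl unit, in which C9 is double-bonded to the terminal carbon C8. The reacting atoms run as a chain: O2, N7, C5, C9, C8.

In both reactions, C8-O2 forms and C5-N7 breaks. C8-C9 drops to a single bond, and C9-C5 rises to a double bond. Each product is a neutral molecule whose reacting atoms form an open chain: the dimethylamino nitrogen N7 stays bonded to O2, O2 is bonded to the methylene carbon C8, and C8 and the varied group are drawn cis across C9-C5.

The two barriers have the same kind of zero: the reactant at its lowest located minimum; the level B3LYP-D3(BJ)/def2-SVP and the gas phase apply to every barrier here; two barriers that lie 1.0 kcal/mol or less apart count as too close to call; no structure is optimised anew for the other kind of energy: geometries and harmonic frequencies are those of B3LYP-D3(BJ)/def2-SVP; a free energy here means 298.15 K and an ideal gas at 1 atm for every molecule.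

In electronic energy, the 4-pyridyl member has a barrier of 10.5 kcal/mol and the isopropyl member one of 15.0 kcal/mol: the two lie 4.5 kcal/mol apart, and the 4-pyridyl member has the lower barrier.

The barriers in free energy are 10.3 kcal/mol for the 4-pyridyl member and 13.7 kcal/mol for the isopropyl member: the two lie 3.4 kcal/mol apart, and the 4-pyridyl member has the lower barrier.

The change from electronic energy to free energy moves the 4-pyridyl member's barrier by -0.2 kcal/mol and the isopropyl member's by -1.3 kcal/mol; with its sign, as the isopropyl member's barrier less the 4-pyridyl member's, the gap reads +4.5 kcal/mol and then +3.4 kcal/mol: a move of 1.1 kcal/mol.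

With 196 pairs of 103 reactions of this class counted, by size, the median move is 1.2 kcal/mol for a barrier and 0.6 kcal/mol for a gap, and eight gaps of ten move by 1.0 kcal/mol or less; the order that is called in electronic energy, in 110 pairs, stands in free energy in 94, is turned round in none and is too close to call in 16; the class's count takes in this pair too.

As for a further pair of this class, the gap in free energy is estimated as the gap in electronic energy, plus or minus 1.0 kcal/mol in eight cases of ten; a single barrier is another matter: its median move, 1.2 kcal/mol, is at least twice the gap's, 0.6 kcal/mol; none of these numbers says how accurate the harmonic treatment is.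

This pair's own move of the gap, 1.1 kcal/mol, lies beyond the 1.0 kcal/mol that covers eight cases of ten; the pair's order holds: the 4-pyridyl member has the lower barrier in electronic energy and in free energy.

How often such an estimate holds was counted on some computed cases of the class; for further cases it may hold less often.

With the geometries unchanged, a better level, ωB97M-V/def2-TZVP, gives electronic barriers of 21.9 kcal/mol for the 4-pyridyl member and 25.3 kcal/mol for the isopropyl member.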